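Which bonds have to be made and which broken? Read them off the labels of the reaction as drawn: `C[N:7]=[C:1]=[N:4]C.COc1cccc([C:10](=[O:2])[OH:9])c1>>COc1cccc([C:10]([O:2]/[C:1]([NH:7]C)=[N:4]\C)=[O:9])c1`. N7-H9 forms, C1-O2 forms and O9-H9 breaks. That makes two bonds formed and one broken.

What are the two molecules on the left? The one with C1 at its centre is a carbodiimide: C1 carries a double bond to N7 and a double bond to N4, and each of these two nitrogens carries a methyl group. The other is a benzoic acid: C10 is its carboxyl carbon, O2 is doubly bonded to C10, O9 is singly bonded to C10, and O9 carries H9. On the right stands one molecule, in which the two partners are joined through O2.

The step drawn here, read from left to right, is an addition of a carboxylic acid to a carbodiimide over a ring of six, giving the O-acylisourea.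

Now walk through the step atom by atom. What happens at the acid? H9 leaves O9 and ends up on N7, while O2 takes C1 as a new neighbour. O2-C10 drops to a single bond, and C10-O9 rises to a double bond, so the two oxygens of the acid trade their roles at C10. What happens at the carbodiimide? N7-C1 drops to a single bond. C1-N4 is drawn as a double bond on both sides of the arrow.

What does the product carry at these atoms? C1 has three neighbours: O2, N7 and N4. N7 bears the former H9 and its methyl group, and N4 bears its methyl group. And what stands next to the reacting atoms in the wider molecule? C10 carries the benzene ring directly, and a methoxy group sits on that ring, meta to the ring carbon that bears C10. C1 carries no carbon group of its own at either end of the arrow. The groups next to the reacting atoms are therefore two methyl groups, one on each nitrogen, and the methoxy-substituted ring on C10.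

At B3LYP-D3(BJ)/def2-SVP in the gas phase: electronic energies, counted from the complex of the two partners; a bond's progress is the share made of its change in Wiberg bond order between the path's two ends. This step's barrier is 14.9 kcal/mol and its reaction energy -6.8 kcal/mol. The saddle point has N7-H9 at 1.16 Å (bond order 0.57), C1-O2 at 2.10 Å (bond order 0.23) and O9-H9 at 1.36 Å (bond order 0.30). On the mean the three forming and breaking bonds have come 49% of their way at the saddle point; the 47 steps of its class computed alike show a median of 48%, eight of ten between 43% and 51%: this step lies inside that span. Cut in two at their median reaction energy, -5.9 kcal/mol, these steps part so: the more downhill half has its saddle points at a median of 47%, the other half at 50%: in this class the bonds have come less far at the saddle points of the more downhill steps; this step is of the more downhill half. Beside two other classes computed alike, from the most downhill on, each with its median reaction energy and the median of how far the bonds have come at its saddle points: a 1,3-dipolar cycloaddition of a nitrone to an alkyne, 258 steps: -43.2 kcal/mol, 31%; a 1,4-shift of a hydrogen from the syn alkyl group of a carbonyl oxide to its end oxygen, 54 steps: -17.3 kcal/mol, 44%; this step's class, 47 steps: -5.9 kcal/mol, 48%. Within 5 points of the median of this step's class: there lie eight of ten or more of its steps, and so much a next step of the class has to allow for; less far the more downhill that next step is.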